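Look at the board with me: `C1CC[C@@H]([N:9](C1)CCNC(=O)/C=C/c1cc(c(OC)c(c1)OC)OC)C.C[CH2:1][Br:7]>>COc1cc(/C=C/C(=O)NCC[N@+:9]2([CH2:1]C)CCCC[C@@H]2C)cc(OC)c1OC.[Br-:7]`. The forecaster thought that two neutral partners would have to become an ion pair with nothing around them to shield the growing charges. The drawing shows a displacement of halide from an alkyl halide by a tertiary amine. N9 of the substrate forms a new bond to C1 of the bromoethane, and C1-Br7 breaks. In the product N9 carries the ethyl group and a formal positive charge, and bromide stands alone.

So how high should the barrier be? The forecaster reasoned that the groups on N9 would make the approach to C1 hard. It expected the methyl group on C1 to hinder attack from the back as well. Against that, the forecaster judged the tertiary amine a strong nucleophile and bromide a good leaving group. What would help most? The forecaster reasoned that the amide hydrogen on the tether could swing towards the departing bromide and steady its negative charge. It thought this benefit might be partly cancelled if the two partners began with that contact. From these points the forecaster inferred a single figure for the barrier.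

And the bond lengths? The forecaster reasoned that nothing would support the separating charges. It expected C1-Br7 to stretch well beyond its normal length for that reason. It expected N9-C1 to sit somewhat longer than a finished bond because of the groups around N9.

So what comes out? For all that follows, the measure is gas-phase free energy (low modes after Grimme, 1 atm and 298 K), from the complex of the two partners, unless said otherwise. OrbMol v2 (a neural network potential) produced the coordinates and energies. How high is the climb? The calculation arrives at a 33.4 kcal/mol barrier. The blind guess of 27.0 kcal/mol for the barrier was 6.4 kcal/mol too low. One starting conformer underlies the barrier.

Now look at the saddle point itself. How do N9, C1 and Br7 line up? The computed structure has an angle N9-C1-Br7 of 152° in the transition structure. Charges and Wiberg bond orders are those of GFN2-xTB. The two changing bonds carry a bond order of 0.29 for N9-C1 in the transition structure and a bond order of 0.55 for C1-Br7. And the charge? The substrate has given up charge at the saddle point, and the bromoethane has taken up charge at the saddle point.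

Now you can compare the lengths. On the bromine side you have C1-Br7 measuring 1.97 Å at the reactant end of the path against C1-Br7 at 2.54 Å in the transition structure. The forecast of 2.55 Å for C1-Br7 proved 0.01 Å too long. On the nitrogen side you have an N9-C1 distance of 1.54 Å in the path's last minimum against N9-C1 at 2.14 Å at the saddle. The forecast of 2.10 Å for N9-C1 proved 0.04 Å too short. The potential imitates ωB97M-V in def2-TZVPD.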